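Which groups sit on or next to the reacting atoms? In `N#CC[C:4]#[N+:3][N-:8][C:6]1=[C:2]([CH3:7])CCCC1>>N#CC/[CH:4]=[N:3]/[N:8]=[C:6]1/CCCC[C:2]1=[CH2:7]`, C4 carries a cyanomethyl group and is bonded to N3. C7 is the methyl carbon on the ring carbon C2, and C6, the neighbour of C2 in the six-membered ring, carries N8.

As drawn, from left to right, this step is a [1,6] shift of hydrogen from a methyl group, cis to the dipole on the far carbon of the vinyl group, to the nitrile carbon of an N-vinyl nitrile imine, giving an azine.

This shift is one of two rival steps of this nitrile imine, and this calculation does not show it to beat the other, ring closure to a 4H-pyrazole.

What is each molecule? The reactant `[CH3:7][C:2]1=[C:6]([N-:8][N+:3]#[C:4]CC#N)CCCC1` is a nitrile imine, with a positive formal charge on N3 and a negative formal charge on N8. C7 bears three hydrogens, H7 among them, and C4 bears none. The double bond of the ring lies between C2 and C6. The product `[CH2:7]=[C:2]1CCCC/[C:6]1=[N:8]/[N:3]=[CH:4]/CC#N` is an azine with no formal charges, in which C4 bears the former H7 and C7 is a methylene end on C2.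

Which bonds change? H7 passes from C7 to C4: H7-C7 breaks and H7-C4 forms. C7-C2 rises to a double bond, C2-C6 drops to a single bond, and C6-N8 rises to a double bond. The carbon-nitrogen triple bond of the nitrile imine is drawn as a double bond in the azine.

Every barrier here is an electronic energy at B3LYP-D3(BJ)/def2-SVP; barriers are heights above the reactant at its lowest located minimum; a solvent model enters by single points alone, on the geometries optimised in the gas phase. This step's barrier is 25.4 kcal/mol in the gas phase and 24.9 kcal/mol in a conductor-like polarizable continuum model of acetonitrile; that makes a shift of -0.5 kcal/mol. Looking at all 99 counted steps of this class, a median shift of -0.7 kcal/mol is found, and a span of -1.1 kcal/mol to -0.3 kcal/mol for eight of ten; this step, itself counted, lies within that span. Where a further step of this class comes in, the estimate of the barrier in the conductor-like model of acetonitrile is the value in the gas phase less 0.7 kcal/mol; the margin that goes with the estimate is 0.4 kcal/mol (so far does the span reach from its median); that margin is on the change of medium alone; more than half of the median shift is margin here (0.4 kcal/mol of 0.7 kcal/mol): the direction carries to a further step, the size much less so. Carried out on this step, the rule gives 25.4 kcal/mol less 0.7 kcal/mol, that is 24.7 kcal/mol; the barrier computed in the conductor-like model of acetonitrile is 24.9 kcal/mol; the gap, 0.2 kcal/mol, lies inside the margin; had nothing been taken off, 0.5 kcal/mol would lie between the two.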